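A: Read the structures as drawn, `C[C:1](C[C:3](N)([OH:4])[CH3:8])=[O:6]` going to `C[C:1](C[C:3](N)=[O:4])([OH:6])[CH3:8]`. C3 carries an amino group, the hydroxyl group O4-H4 and the methyl carbon C8. One methylene carbon links C3 to C1, and C1 is the carbon of a ketone, double-bonded to O6, with a methyl group of its own.

B: Which bonds have to change?

A: Two bonds break and two form. C3-C8 breaks and C8-C1 forms, which moves the methyl group across. O4-H4 breaks and O6-H4 forms, which moves the hydrogen across as well. C3-O4 rises to a double bond, leaving an amide group at C3. C1-O6 drops to a single bond, leaving a hydroxyl group at C1.

B: All in the same step?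

A: Yes, through one saddle point, where the reacting atoms form a ring of six atoms.

B: At which level were the saddle point and the minima on both sides optimised?

A: At B3LYP-D3(BJ)/def2-SVP. The other levels are single points on those structures.

B: Then state the convention for the energies.

A: Throughout, energies are given in electronic energy at B3LYP-D3(BJ)/def2-SVP in the gas phase, unless something else is named, and a barrier is counted from the minimum at the reactant end of the path.

B: What does a change of level do to the barrier of this methyl and hydrogen transfer? Take the levels one at a time.

A: For the one, going from B3LYP-D3(BJ)/def2-SVP to M06-2X/def2-TZVP//B3LYP-D3(BJ)/def2-SVP, in electronic energy in the gas phase, raises the barrier, counted from the minimum at the reactant end of the path, by 7.1 kcal/mol.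

B: And the other?

A: There, going from B3LYP-D3(BJ)/def2-SVP to ωB97M-V/def2-TZVP//B3LYP-D3(BJ)/def2-SVP, in electronic energy in the gas phase, raises the barrier, counted from the minimum at the reactant end of the path, by 6.9 kcal/mol.

B: How high is the barrier itself at each of the three?

A: In that order of levels, keeping the structures of the saddle point and of the minima on both sides as B3LYP-D3(BJ)/def2-SVP gave them, the barrier in electronic energy above the minimum at the reactant end of the path in the gas phase is 52.5 kcal/mol at B3LYP-D3(BJ)/def2-SVP, 59.6 kcal/mol at M06-2X/def2-TZVP and 59.4 kcal/mol at ωB97M-V/def2-TZVP.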